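Start at the double bond of the alkene `COC[C:5](C)=[CH2:2]`. C5 carries a methyl group and a methoxymethyl group, so an ether oxygen stands one carbon away from C5, while C2 is a plain methylene end with two hydrogens and no substituent. Now you turn to the other partner, the peracid `C[C:6](=[O:10])[O:3][OH:4]`. What do you find around its reacting atoms? C6 is a carbonyl carbon with a methyl group on it, doubly bonded to O10 and singly bonded to O3. O3 is joined to O4, and O4 carries H4. Follow the chain and you read O10, C6, O3, O4, H4, five atoms in a row with a peroxide link in the middle. Put the two partners side by side and you have the reaction as drawn: `COC[C:5](C)=[CH2:2].C[C:6](=[O:10])[O:3][OH:4]>>COC[C@:5]1(C)[CH2:2][O:4]1.C[C:6]([OH:10])=[O:3]`.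

Which bonds have to change? Go through the two sides atom by atom. O4 ends up on both alkene carbons: C2-O4 forms and C5-O4 forms, and C2-C5 drops to a single bond. The drawn product `COC[C@:5]1(C)[CH2:2][O:4]1` therefore has a three-membered ring of C2, C5 and O4. O4 also has to part from its old neighbours, so O4-O3 breaks and O4-H4 breaks. And where does H4 go? Look along the chain to O10: H4-O10 forms, C6-O10 drops to a single bond and O3-C6 rises to a double bond. The old carbonyl oxygen O10 is now the hydroxyl oxygen of `C[C:6](=[O:3])[OH:10]`, and the old peroxide oxygen O3 is its carbonyl oxygen. Count them up: three bonds form, two break, and the other three change their order. All of that belongs to this one step. So how high is its barrier?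

No structure was relaxed in a solvent: each number there rests on single points at the gas-phase geometries and is set against the gas phase; energies are electronic, at B3LYP-D3(BJ)/def2-SVP, the barrier counted from the complex of the two partners; 0.5 kcal/mol or less counts as about the same. For this oxygen transfer the calculation finds a barrier of 17.2 kcal/mol in the gas phase. In the conductor-like model acetonitrile lowers the barrier by 2.4 kcal/mol and toluene lowers it by 1.3 kcal/mol. In SMD acetonitrile lowers the barrier by 1.4 kcal/mol and toluene lowers it by 0.8 kcal/mol. Between the conductor-like model and SMD the barrier differs most for acetonitrile: by 1.0 kcal/mol, SMD's being the higher. Charges are IAO charges. The named atoms are C2 and C5 of the alkene and C6, O3, O4, O10 and H4 of the peracid, and at them C2-O4, C5-O4 and H4-O10 form, O4-H4 and O4-O3 break, C2-C5 and C6-O10 drop to single bonds, and O3-C6 rises to a double bond. The named atoms bear 0.26 e more charge, whatever its sign, at the transition state than at the reactant end of the path. Take 100 steps computed alike whose named atoms bear over 0.10 e more charge, signs aside, at the transition state: acetonitrile in the conductor-like model lowers the barrier in 64 of them, leaves it about the same in 20 and raises it in 16; this step is among the 64 with the lower barrier; in SMD acetonitrile lowers this step's barrier.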